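`COC/[CH:3]=[S+:2]/[O-:7].C[C:4]#[C:5]c1ccoc1`

I read the groups first. C3 carries a methoxymethyl group and one hydrogen, and it is double-bonded to S2. S2 bears O7, with a formal positive charge on S2 and a formal negative charge on O7. In the other molecule, C4 carries a methyl group and C5 carries a furan ring. Here is the reaction as drawn: `COC/[CH:3]=[S+:2]/[O-:7].C[C:4]#[C:5]c1ccoc1>>COC[C@H:3]1[S:2][O:7][C:4](C)=[C:5]1c1ccoc1`. As drawn, from left to right, this step is a 1,3-dipolar cycloaddition of a sulfine (a thiocarbonyl oxide) to an alkyne. Two bonds form: C3-C5 and O7-C4. C3-S2 drops to a single bond. C5-C4 is a triple bond on the left and a double bond on the right. The product holds a five-membered ring of C3, S2, O7, C4 and C5.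

Now the questions. There is one saddle point, so what do I call its barrier? How far apart do the kinds of energy lie? What do other levels make of the same geometries?

I fix the convention now: energies are given in electronic energy at ωB97M-V/def2-TZVP//B3LYP-D3(BJ)/def2-SVP in the gas phase, unless something else is named, and a barrier is counted from the separated molecules. The calculation places this saddle point at a barrier in electronic energy above the separated molecules at ωB97M-V/def2-TZVP//B3LYP-D3(BJ)/def2-SVP in the gas phase that comes to 21.2 kcal/mol.

I go through the kinds of energy in turn, and zero-point energy is my next stop. Here I write down a barrier in electronic energy with zero-point energy above the separated molecules at ωB97M-V/def2-TZVP//B3LYP-D3(BJ)/def2-SVP in the gas phase that comes to 22.1 kcal/mol. The enthalpy of activation is the heat content of the saddle point minus that of the separated molecules, with zero-point and thermal energy and the pressure-volume term included. For this step I note a barrier in enthalpy above the separated molecules at ωB97M-V/def2-TZVP//B3LYP-D3(BJ)/def2-SVP in the gas phase that comes to 21.6 kcal/mol.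

Free energy comes now, and the computed value is a barrier in free energy (harmonic, 1 atm) above the separated molecules at ωB97M-V/def2-TZVP//B3LYP-D3(BJ)/def2-SVP in the gas phase that comes to 35.9 kcal/mol. I change the treatment of the low modes and get a barrier in free energy (low modes after Grimme, 1 atm) above the separated molecules at ωB97M-V/def2-TZVP//B3LYP-D3(BJ)/def2-SVP in the gas phase that comes to 36.4 kcal/mol. Then I change the standard state as well, which leaves me with a barrier in free energy (low modes after Grimme, 1 M) above the separated molecules at ωB97M-V/def2-TZVP//B3LYP-D3(BJ)/def2-SVP in the gas phase that comes to 34.5 kcal/mol. The harmonic treatment at that standard state gives a barrier in free energy (harmonic, 1 M) above the separated molecules at ωB97M-V/def2-TZVP//B3LYP-D3(BJ)/def2-SVP in the gas phase that comes to 34.0 kcal/mol.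

I move on to the levels and keep the geometries. The barrier in electronic energy above the separated molecules in the gas phase, always with the saddle point and the minima on both sides as optimised at B3LYP-D3(BJ)/def2-SVP, comes to 11.0 kcal/mol at B3LYP-D3(BJ)/def2-SVP, 10.5 kcal/mol at PBE0-D3(BJ)/def2-SVP, 15.9 kcal/mol at ωB97X-D/def2-SVP and 21.2 kcal/mol at ωB97M-V/def2-TZVP. I hold each single-point level against the level of the geometry. On the one hand, in electronic energy in the gas phase, the change from B3LYP-D3(BJ)/def2-SVP to PBE0-D3(BJ)/def2-SVP//B3LYP-D3(BJ)/def2-SVP moves the barrier, counted from the separated molecules, by 0.4 kcal/mol, which counts as about the same. On the other, in electronic energy in the gas phase, the change from B3LYP-D3(BJ)/def2-SVP to ωB97X-D/def2-SVP//B3LYP-D3(BJ)/def2-SVP raises the barrier, counted from the separated molecules, by 5.0 kcal/mol.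

Where does the step lead? The path ends with a reaction energy of -54.0 kcal/mol in electronic energy between the minima at the two ends of the path at B3LYP-D3(BJ)/def2-SVP in the gas phase. The step has a reaction energy of -45.4 kcal/mol in electronic energy between the minima at the two ends of the path at ωB97M-V/def2-TZVP//B3LYP-D3(BJ)/def2-SVP in the gas phase.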